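In `C=[N+](C)[N-]C(C)=O` the acetyl group sits on the negatively charged nitrogen, and the neighbouring positively charged nitrogen carries a methyl group and a doubly bonded methylene end. In `C#CCC(=O)OC` the triple bond stands at the end of the chain: one alkyne carbon bears a hydrogen, and the other bears a methylene group that leads on to the methyl ester group. With labels on the reacting atoms, the step is drawn as `CC(=O)[N-:9][N+:8](C)=[CH2:1].COC(=O)C[C:4]#[CH:6]>>COC(=O)C[C:4]1=[CH:6][N:9](C(C)=O)[N:8](C)[CH2:1]1`. The acetyl group therefore sits on N9, the methyl group on N8, the hydrogen on C6 and the ester-bearing chain on C4. The step drawn here, read from left to right, is a 1,3-dipolar cycloaddition of an azomethine imine to an alkyne. Two bonds form, C1-C4 and N9-C6, so a five-membered ring of C1, N8, N9, C6 and C4 closes. C1-N8 drops to a single bond, and C4-C6 drops to a double bond. The saddle point of this step and the minima on both sides were optimised at B3LYP-D3(BJ)/def2-SVP, and every other level here is a single point on those structures. How high is the barrier at each level, and how far apart do the numbers lie? Unless something else is named, barriers are counted from the separated molecules and given in electronic energy, in the gas phase, at B3LYP-D3(BJ)/def2-SVP. On that footing, the calculation gives the step a 5.4 kcal/mol barrier above the separated molecules, in electronic energy at B3LYP-D3(BJ)/def2-SVP in the gas phase.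

What do the single points give for this saddle point? The first of them comes to a 13.9 kcal/mol barrier above the separated molecules, in electronic energy at B3LYP/6-31G(d)//B3LYP-D3(BJ)/def2-SVP in the gas phase. The second, on the same basis set, comes to a 5.4 kcal/mol barrier above the separated molecules, in electronic energy at B3LYP-D3(BJ)/6-31G(d)//B3LYP-D3(BJ)/def2-SVP in the gas phase. A different functional with a different basis set yields a 9.9 kcal/mol barrier above the separated molecules, in electronic energy at M06-2X/6-311+G(d,p)//B3LYP-D3(BJ)/def2-SVP in the gas phase. The fourth single point shares its basis set with the level of the optimisation and yields a 4.6 kcal/mol barrier above the separated molecules, in electronic energy at PBE0-D3(BJ)/def2-SVP//B3LYP-D3(BJ)/def2-SVP in the gas phase.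

Now the two ends of the step: where does the ring product lie relative to the two starting molecules? For the level of the optimisation, the computed value is a reaction energy that comes to -67.8 kcal/mol between the separate, relaxed molecules of the two sides, in electronic energy at B3LYP-D3(BJ)/def2-SVP in the gas phase. The first single point carries a reaction energy that comes to -60.0 kcal/mol between the separate, relaxed molecules of the two sides, in electronic energy at B3LYP/6-31G(d)//B3LYP-D3(BJ)/def2-SVP in the gas phase, and the second carries a reaction energy that comes to -67.8 kcal/mol between the separate, relaxed molecules of the two sides, in electronic energy at B3LYP-D3(BJ)/6-31G(d)//B3LYP-D3(BJ)/def2-SVP in the gas phase. The third single point carries a reaction energy that comes to -64.5 kcal/mol between the separate, relaxed molecules of the two sides, in electronic energy at M06-2X/6-311+G(d,p)//B3LYP-D3(BJ)/def2-SVP in the gas phase, and the fourth carries a reaction energy that comes to -77.1 kcal/mol between the separate, relaxed molecules of the two sides, in electronic energy at PBE0-D3(BJ)/def2-SVP//B3LYP-D3(BJ)/def2-SVP in the gas phase.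

How far, then, does each barrier lie from the one at the level of the optimisation? Taking the single points in the same order, the first case is this: set against B3LYP-D3(BJ)/def2-SVP, B3LYP/6-31G(d)//B3LYP-D3(BJ)/def2-SVP raises the barrier, counted from the separated molecules, by 8.5 kcal/mol; both barriers are in electronic energy in the gas phase. For the second single point, set against B3LYP-D3(BJ)/def2-SVP, B3LYP-D3(BJ)/6-31G(d)//B3LYP-D3(BJ)/def2-SVP moves the barrier, counted from the separated molecules, by 0.0 kcal/mol: the two values count as about the same; both barriers are in electronic energy in the gas phase. For the third, set against B3LYP-D3(BJ)/def2-SVP, M06-2X/6-311+G(d,p)//B3LYP-D3(BJ)/def2-SVP raises the barrier, counted from the separated molecules, by 4.5 kcal/mol; both barriers are in electronic energy in the gas phase. For the fourth, set against B3LYP-D3(BJ)/def2-SVP, PBE0-D3(BJ)/def2-SVP//B3LYP-D3(BJ)/def2-SVP moves the barrier, counted from the separated molecules, by 0.8 kcal/mol: the two values count as about the same; both barriers are in electronic energy in the gas phase.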